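Student: How high is the barrier for `N1[C@@H](CCC1)C(=O)N[C@H]([C:3](=O)[O-:8])C(C)C.c1(ccc(cc1)[CH2:4][Br:5])F>>[O:8]([CH2:4]c1ccc(cc1)F)[C:3]([C@@H](NC(=O)[C@@H]1CCCN1)C(C)C)=O.[Br-:5]`, and how long are O8-C4 and C4-Br5 at the saddle point?

Tutor: At first sight the forecaster pictured a single backside attack of O8 on C4 with bromide leaving from the opposite side. It reasoned that the anion and the neutral bromide would first cling together tightly. The forecaster argued that a good leaving group in bromide and an unhindered benzylic carbon should help the reaction. It also reasoned that the benzene ring should stabilise the transition state by conjugating with a partly empty orbital at C4.

The forecaster judged the delocalised carboxylate to be a fairly weak nucleophile. It expected internal contacts from the amide hydrogen and the ring amine hydrogen to stabilise that charge further and to be partly sacrificed as O8 moved to the backside of C4. The forecaster concluded that these costs would push its barrier estimate up.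

For the two bonds, the forecaster reasoned that a strong ester carbon-oxygen bond and a stable bromide should make the step release energy. It expected a somewhat early transition state. C4-Br5 should be clearly stretched but not gone, and O8-C4 should stand well above its ester length.

The drawing shows a displacement of halide from an alkyl halide by a carboxylate.

As drawn, O8-C4 forms and C4-Br5 breaks.

Behind both geometries and energies stands OrbMol v2, a neural network potential.

On energies, the scale is gas-phase electronic energy, from the partners' complex, where nothing else is named.

For this step the computation yields a barrier of 12.6 kcal/mol, and the blind forecast of 13.0 kcal/mol for the barrier turned out 0.4 kcal/mol too high. The path was followed from one starting conformer.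

Now the geometry around C4, which has O8-C4-Br5 at 168° at the transition state.

On the bonds, GFN2-xTB provided both the charges and the Wiberg bond orders.

The two changing bonds carry a bond order of 0.28 for O8-C4 in the transition structure and a bond order of 0.50 for C4-Br5. Beside them stands a bond order of 1.38 for C3-O8.

Let us take the lengths one bond at a time. The bond to bromine shows a C4-Br5 separation of 1.99 Å at the path's start. Next comes C4-Br5 at 2.46 Å at the saddle point: the forecast of 2.32 Å for C4-Br5 lay 0.14 Å too short.

The ester shows O8-C4 at 1.45 Å at the end of the path. Beside it stands O8-C4 at 2.06 Å at the saddle. The forecast of 2.07 Å for O8-C4 ended up 0.01 Å too long. The potential approximates ωB97M-V/def2-TZVPD.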